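`C[C:2]([CH:4]=[CH2:3])=[CH2:6].C[C:9](c1ccccc1)=[S:5]`

A methyl group sits on C2 of the diene, next to the methylene end C6, and C9 of the thiocarbonyl compound carries a methyl and a phenyl group: `C[C:2]([CH:4]=[CH2:3])=[CH2:6].C[C:9](c1ccccc1)=[S:5]>>C[C:2]1=[CH:4][CH2:3][C@@:9](C)(c2ccccc2)[S:5][CH2:6]1`. As drawn, from left to right, this step is a hetero-Diels-Alder reaction of a diene with a thiocarbonyl compound. The other diene terminus is the methylene end C3, joined to C2 through C4, which bears one hydrogen. In the thiocarbonyl compound, C9 is doubly bonded to the sulfur atom S5. Two bonds form: C3-C9 between two carbon atoms and C6-S5 between carbon and sulfur. C9-S5, C3-C4 and C2-C6 each drop to a single bond, while C4-C2 rises to a double bond. The product `C[C:2]1=[CH:4][CH2:3][C@@:9](C)(c2ccccc2)[S:5][CH2:6]1` contains a new six-membered ring with one sulfur atom in it. There C9 is a stereocentre bearing methyl, phenyl, S5 and C3, with the configuration as drawn; C3 and C6 are ring methylene groups, and S5 links C6 to C9. On geometries from B3LYP-D3(BJ)/def2-SVP throughout: electronic energies in the gas phase, with barriers from the separated molecules. 7.7 kcal/mol at B3LYP-D3(BJ)/def2-SVP, 14.0 kcal/mol at ωB97M-V/def2-TZVP: this step's barrier moves by +6.3 kcal/mol between the two. Among the 148 steps of its class computed alike the median move is +6.1 kcal/mol; between +3.9 kcal/mol and +7.2 kcal/mol lie eight of ten: this step lies inside that span. Take what B3LYP-D3(BJ)/def2-SVP gives for the barrier of a next step computed alike, add the class's median, and the result estimates the ωB97M-V/def2-TZVP barrier within an allowance of 2.2 kcal/mol: among the steps counted the allowance covered eight of ten or more. If nothing is added, this step's barrier at B3LYP-D3(BJ)/def2-SVP is 6.3 kcal/mol off the one at ωB97M-V/def2-TZVP; the median puts the sum at 13.8 kcal/mol, a distance of 0.2 kcal/mol: within the allowance. This step belongs to the 148 steps counted.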